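Look first at what sits around the reacting atoms. In `Br[C:6]#[N+:3][O-:8]` the carbon C6 carries a bromine, and N3 stands between C6 and the terminal oxygen O8. In `O=C1C=CC(=O)[CH:2]=[C:9]1Cl` the atom C9 carries a chlorine and C2 a hydrogen, and each of the two has a carbonyl carbon as its neighbour in the ring. What has to happen? C6-C2 forms and O8-C9 forms, which gives `O=C1C=CC(=O)[C@@H:2]2[C:6](Br)=[N:3][O:8][C@:9]12Cl`.

How high would you put the barrier with nothing but these drawings? The forecaster reasoned that the chlorine-bearing double bond between two carbonyl groups should be an eager partner. It thought that the bromine-bearing dipole is itself somewhat electron poor, so that the frontier match would not be ideal. It reasoned, mistakenly, that a small, linear dipole should need only a little distortion; such a dipole has to bend considerably to add across a double bond. It expected the quaternary centre made at C9 to add something to the climb. For the reaction energy the forecaster argued that trading two pi bonds for two sigma bonds should release much energy, and it expected the lost cross-conjugation of the quinone to take some of that back.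

Before any energy, the convention: barriers are counted from the separated molecules; unless something else is named they are given in electronic energy, in the gas phase, at ωB97M-V/def2-TZVP//B3LYP-D3(BJ)/def2-SVP. For this saddle point the calculation finds an 8.0 kcal/mol barrier in electronic energy above the separated molecules at ωB97M-V/def2-TZVP//B3LYP-D3(BJ)/def2-SVP in the gas phase. On the barrier, then: the blind forecast of 11.0 kcal/mol for the barrier in electronic energy above the separated molecules at ωB97M-V/def2-TZVP//B3LYP-D3(BJ)/def2-SVP in the gas phase came out 3.0 kcal/mol too high. The product side comes out with a reaction energy of -48.6 kcal/mol in electronic energy between the separate, relaxed molecules of the two sides at ωB97M-V/def2-TZVP//B3LYP-D3(BJ)/def2-SVP in the gas phase. The blind forecast of -33.0 kcal/mol for the reaction energy in electronic energy between the separate, relaxed molecules of the two sides at ωB97M-V/def2-TZVP//B3LYP-D3(BJ)/def2-SVP in the gas phase came out 15.6 kcal/mol too high.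

From where else can you count? The two partners form a complex, and from that zero the same saddle point has a 14.2 kcal/mol barrier in electronic energy above the complex of the two partners at ωB97M-V/def2-TZVP//B3LYP-D3(BJ)/def2-SVP in the gas phase.

What do other levels say about the same geometries? Side by side, with the saddle point and the minima on both sides kept as optimised at B3LYP-D3(BJ)/def2-SVP, the barrier in electronic energy above the separated molecules in the gas phase comes to 2.9 kcal/mol at B3LYP-D3(BJ)/def2-SVP, 7.1 kcal/mol at M06-2X/6-31G(d), 11.6 kcal/mol at M06-2X/def2-TZVP, 11.2 kcal/mol at ωB97X-D/def2-TZVP and 8.0 kcal/mol at ωB97M-V/def2-TZVP. Against the geometry's own level, going from B3LYP-D3(BJ)/def2-SVP to M06-2X/def2-TZVP//B3LYP-D3(BJ)/def2-SVP, in electronic energy in the gas phase, raises the barrier, counted from the separated molecules, by 8.7 kcal/mol. In the same way, going from B3LYP-D3(BJ)/def2-SVP to ωB97X-D/def2-TZVP//B3LYP-D3(BJ)/def2-SVP, in electronic energy in the gas phase, raises the barrier, counted from the separated molecules, by 8.3 kcal/mol.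

And a medium around the molecules? For acetonitrile, going from the gas phase to a conductor-like polarizable continuum model of acetonitrile at B3LYP-D3(BJ)/def2-SVP, in electronic energy, raises the barrier, counted from the separated molecules, by 1.1 kcal/mol. For toluene, going from the gas phase to a conductor-like polarizable continuum model of toluene at B3LYP-D3(BJ)/def2-SVP, in electronic energy, moves the barrier, counted from the separated molecules, by 0.6 kcal/mol, which counts as about the same.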